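Bonds to account for in `C/[N+:5]([CH2-:2])=[CH:6]/[C:3](C)=O.C[C:8](CC#N)=[CH2:7]>>C[N:5]1[CH2:2][CH2:7][C@:8](C)(CC#N)[C@@H:6]1[C:3](C)=O`: C6-C8 and C2-C7 form, and none breaks. C8-C7 and N5-C6 each drop to a single bond on the way. The alkene `[CH2:7]=[C:8](C)CC#N` brings C7, its methylene end, and C8, which carries a methyl and a cyanomethyl group; the other molecule, `[CH2-:2]/[N+:5](C)=[CH:6]\[C:3](C)=O`, brings C2 and C6, joined through N5. The product `CC(=O)[C@@H]1N(C)CC[C@]1(C)CC#N` has a five-membered ring.

Now the second reaction, same alkene, one swap: the acetyl group on C6 in `[CH2-:2]/[N+:5](C)=[CH:6]\[C:3](C)=O` becomes a vinyl group in `C=C/[CH:6]=[N+:5](\[CH2-:2])C`, and the product is `C=C[C@H:6]1[N:5](C)[CH2:2][CH2:7][C@@:8]1(C)CC#N`. C6 gains a bond in the step, and the varied group sits directly on it. Nothing else differs.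

Open questions for myself. How high is each barrier? What happens at C6-C8, the bond made at the carbon bearing the group? Where does charge sit on the reacting carbons?

Conventions for these notes: here the level is ωB97M-V/def2-TZVP//B3LYP-D3(BJ)/def2-SVP in the gas phase, energies are told in electronic energy and a barrier is measured from the separated molecules, save where something else is named. In the calculation, going from the vinyl member to the acetyl member raises the barrier in electronic energy above the separated molecules at ωB97M-V/def2-TZVP//B3LYP-D3(BJ)/def2-SVP in the gas phase by 5.9 kcal/mol, from 0.9 kcal/mol to 6.8 kcal/mol. The same pair once more: the barrier in electronic energy above the separated molecules at B3LYP-D3(BJ)/def2-SVP in the gas phase for the vinyl member, -3.7 kcal/mol, is lower than that for the acetyl member, 0.9 kcal/mol.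

Now the transition states. The acetyl member's is endo with the acetyl group s-cis, and the vinyl member's is endo. For all talk of bond progress and charge: the bond orders are of Wiberg's kind, in the IAO basis and the charges are IAO charges, at B3LYP-D3(BJ)/def2-SVP. How far along is the step? The transition state is early in both members. The two members are about the same in the mean share of their change in bond order that the two forming bonds have made, the charge on C7 and the synchronicity, all at the transition state.

The group stands on C6. The bond to look at next is C6-C8, beside its partner C2-C7. Which of the two has come further in the acetyl member? At the transition state of the acetyl member, C2-C7 is further along than C6-C8.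

Where does each step end? The calculation has it that the reaction energy in electronic energy between the separate, relaxed molecules of the two sides at ωB97M-V/def2-TZVP//B3LYP-D3(BJ)/def2-SVP in the gas phase for the acetyl member, -55.8 kcal/mol, is higher than that for the vinyl member, -69.2 kcal/mol.

Now the charges, member against member. At C6, the carbon bearing the group, the charge on C6 at the transition state of the vinyl member, -0.13 e, is more positive than that at the transition state of the acetyl member, -0.20 e. Over at C2, the charge on C2 at the transition state of the vinyl member, -0.23 e, is more negative than that at the transition state of the acetyl member, -0.18 e. On the alkene side, at C8, the charge on C8 at the transition state of the vinyl member, -0.02 e, is more negative than that at the transition state of the acetyl member, 0.02 e.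

Does the charge on C8 go along with the barrier here?

In this pair the lower barrier in electronic energy above the separated molecules at ωB97M-V/def2-TZVP//B3LYP-D3(BJ)/def2-SVP in the gas phase goes with the more negative charge on C8 at the transition state.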